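`C[n:7]1[n:8][n:3][c:4](C2CCCC2)[n:1]1`

A methyl group sits on N7 and a cyclopentyl ring on C4 of the five-membered ring, while N8, N3 and N1 carry no substituent. The reaction as drawn is `C[n:7]1[n:8][n:3][c:4](C2CCCC2)[n:1]1>>C[N-:7][N+:1]#[C:4]C1CCCC1.[N:8]#[N:3]`. The step drawn here, read from left to right, is a loss of dinitrogen from a 2,5-disubstituted tetrazole to a nitrile imine. The bonds C4-N3 and N7-N8 break, N8 and N3 leave as dinitrogen, and N7, N1 and C4 remain as the open chain that bears both groups.

The forecaster reasoned that breaking two ring bonds would cost a great deal. The triple bonds of dinitrogen and of the nitrile imine should pay some of it back. The forecaster judged that the methyl and cyclopentyl groups would matter only modestly. The forecaster reasoned that the nitrile imine was a reactive species of high energy and that dinitrogen would compensate only partly, so the step should be clearly endothermic. The barrier should sit well above that overall cost.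

Unless something else is named, an energy here is an electronic energy at ωB97M-V/def2-TZVP on geometries from B3LYP-D3(BJ)/def2-SVP in the gas phase, and a barrier is counted from the minimum at the reactant end of the path. The calculation finds a 50.5 kcal/mol barrier in electronic energy above the minimum at the reactant end of the path at ωB97M-V/def2-TZVP//B3LYP-D3(BJ)/def2-SVP in the gas phase. The blind forecast of 40.0 kcal/mol for the barrier in electronic energy above the minimum at the reactant end of the path at ωB97M-V/def2-TZVP//B3LYP-D3(BJ)/def2-SVP in the gas phase was 10.5 kcal/mol too low.

This electronic barrier is the starting point for the other kinds of energy. Zero-point energy is the first correction, and the climb comes out as a 46.7 kcal/mol barrier in electronic energy with zero-point energy above the minimum at the reactant end of the path at ωB97M-V/def2-TZVP//B3LYP-D3(BJ)/def2-SVP in the gas phase. Enthalpy comes next, with a 47.4 kcal/mol barrier in enthalpy above the minimum at the reactant end of the path at ωB97M-V/def2-TZVP//B3LYP-D3(BJ)/def2-SVP in the gas phase. The free energy of activation is the difference in Gibbs free energy between the saddle point and the reactant minimum, the quantity that enters a rate expression. The harmonic treatment of the vibrations yields a 46.4 kcal/mol barrier in free energy (harmonic, 1 atm) above the minimum at the reactant end of the path at ωB97M-V/def2-TZVP//B3LYP-D3(BJ)/def2-SVP in the gas phase. A separate treatment of the low modes yields a 46.2 kcal/mol barrier in free energy (low modes after Grimme, 1 atm) above the minimum at the reactant end of the path at ωB97M-V/def2-TZVP//B3LYP-D3(BJ)/def2-SVP in the gas phase. The standard state is the remaining choice, with a 46.4 kcal/mol barrier in free energy (harmonic, 1 M) above the minimum at the reactant end of the path at ωB97M-V/def2-TZVP//B3LYP-D3(BJ)/def2-SVP in the gas phase and a 46.2 kcal/mol barrier in free energy (low modes after Grimme, 1 M) above the minimum at the reactant end of the path at ωB97M-V/def2-TZVP//B3LYP-D3(BJ)/def2-SVP in the gas phase.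

Where the step leads is the remaining question. The geometry method assigns the step a reaction energy of 25.1 kcal/mol in electronic energy between the minima at the two ends of the path at B3LYP-D3(BJ)/def2-SVP in the gas phase. The step has a reaction energy of 26.4 kcal/mol in electronic energy between the minima at the two ends of the path at ωB97M-V/def2-TZVP//B3LYP-D3(BJ)/def2-SVP in the gas phase. The blind forecast of 22.0 kcal/mol for the reaction energy in electronic energy between the minima at the two ends of the path at ωB97M-V/def2-TZVP//B3LYP-D3(BJ)/def2-SVP in the gas phase was 4.4 kcal/mol too low.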